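Begin with me at the reactant end of the path, where you have two molecules and every bond still stands as drawn on the left: `C[C:4](C)=[N+:1]=[N-:2].Fc1cc(F)cc(C[C:5]#[CH:9])c1>>C[C:4]1(C)[N:1]=[N:2][C:5](Cc2cc(F)cc(F)c2)=[CH:9]1`. The step drawn here, read from left to right, is a 1,3-dipolar cycloaddition of a diazo compound to an alkyne.

Take the left side atom by atom. In the diazo compound, C4 carries two methyl groups and a double bond to N1, and N1 is joined to the terminal nitrogen N2. You can see the formal charges there too: the positive one on N1, the negative one on N2. In the alkyne you find the triple bond C9-C5. C9 holds a hydrogen, and C5 holds the methylene group that leads to the ring with its two fluorine atoms.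

Now look across the arrow. Two bonds form, C4-C9 and N2-C5, and you can trace the new ring yourself: C4, N1, N2, C5, C9, five atoms, with C4 still holding both methyl groups. C4-N1 drops to a single bond. C9-C5 is drawn as a triple bond on the left and as a double bond on the right, with the methylene group still on C5 and the hydrogen still on C9. The two forming bonds are the ones to keep your eye on as we walk along the path.

Two conventions hold from here on. The level is B3LYP-D3(BJ)/def2-SVP in the gas phase, the energies are given in electronic energy and a barrier is counted from the complex of the two partners, unless something else is named. By bond order is meant the Wiberg bond order in the IAO basis, by charge the IAO charge.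

Watch the gap between C4 and C9 and the one between N2 and C5. The point at 3% of the stretch of the path in which the bonds change has an electronic energy at B3LYP-D3(BJ)/def2-SVP in the gas phase of 11.3 kcal/mol above the complex of the two partners, with 2.57 Å for C4-C9 (bond order 0.07), 2.64 Å for N2-C5 (0.05).

Stay with C4, C9, N2 and C5, and move on to the top of the climb. Where does the transition state lie? The transition state is reached at 30% of the stretch of the path in which the bonds change. How high does it stand? The climb comes out as a barrier of 17.7 kcal/mol at B3LYP-D3(BJ)/def2-SVP in the gas phase, in electronic energy, above the complex of the two partners. Right beside it stands a barrier of 18.1 kcal/mol at ωB97M-V/def2-TZVP//B3LYP-D3(BJ)/def2-SVP in the gas phase, in electronic energy, above the complex of the two partners. How far along are the two forming bonds there? At the transition state the two forming bonds stand, on average, at 25% of their change in bond order; under 40% counts as early and over 60% as late, so it is early; the per cent of the stretch measures something else, the place on the way. The path runs in one stage.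

Now cross to the other side of the climb and read C4-C9 and N2-C5 again, length and bond order for each. The point at 99% of the stretch of the path in which the bonds change has an electronic energy at B3LYP-D3(BJ)/def2-SVP in the gas phase of 39.9 kcal/mol below the complex of the two partners, with 1.56 Å for C4-C9 (bond order 0.98), 1.57 Å for N2-C5 (0.97).

From the point at 99% of that stretch the energy has 7.8 kcal/mol yet to fall to the minimum at the product end of the path. The step as a whole comes out at a -47.7 kcal/mol reaction energy at B3LYP-D3(BJ)/def2-SVP in the gas phase, in electronic energy, between the minima at the two ends of the path.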